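In `COC(=O)c1ccc([C@@H:9]2[CH:6]=[CH:8][CH2:1][S@@:5](=O)[O:7]2)cc1>>COC(=O)c1ccc(/[CH:9]=[CH:6]\[CH:8]=[CH2:1])cc1.O=[S:5]=[O:7]` the bonds to be broken are C1-S5 and C9-O7. To be made are three double bonds from drawn single bonds: C1-C8 rises to a double bond, C6-C9 rises to a double bond, and O7-S5 rises to a double bond, while C8-C6 drops to a single bond. As drawn, from left to right, this step is a retro-hetero-Diels-Alder loss of sulfur dioxide from a sultine to a diene.

The reactant, `COC(=O)c1ccc([C@@H:9]2[CH:6]=[CH:8][CH2:1][S@@:5](=O)[O:7]2)cc1`, holds a six-membered ring of four carbons, one sulfur and one oxygen, running C9, C6, C8, C1, S5, O7 and back to C9. C1 is the ring's methylene carbon, bonded to C8 and S5. C6 and C8 each carry one hydrogen and share the ring's one carbon-carbon double bond. S5 is a stereocentre: besides C1 and O7 it bears a doubly bonded oxygen outside the ring. C9 is the other stereocentre: it bears one hydrogen, O7, C6 and a benzene ring, and that benzene ring carries a methyl ester group para to C9. Neither the benzene ring nor the ester group has a bond that changes. At the saddle point the reacting atoms form a ring of six atoms, and the shape is endo.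

The six-membered ring of the reactant is gone in the products. The diene `[CH2:1]=[CH:8]/[CH:6]=[CH:9]\c1ccc(C(=O)OC)cc1` is an open chain of four carbons: C1 is now a terminal methylene, and C9 bears its hydrogen and the aryl ring, drawn cis to C8. Sulfur dioxide, `O=[S:5]=[O:7]`, holds S5 with O7 and the second oxygen, and S5 now bears no carbon.

Both barriers are electronic energies in the gas phase, counted from the reactant at its lowest located minimum, on geometries from B3LYP-D3(BJ)/def2-SVP. At B3LYP-D3(BJ)/def2-SVP this step's barrier is 20.2 kcal/mol, at B3LYP-D3(BJ)/def2-TZVP 15.5 kcal/mol: a move by -4.7 kcal/mol. Among the 78 steps of its class computed alike the median move is -4.6 kcal/mol; between -5.3 kcal/mol and -3.2 kcal/mol lie eight of ten: this step lies inside that span. For a next step of this class computed alike: add the class's median to the barrier at B3LYP-D3(BJ)/def2-SVP and allow for 1.4 kcal/mol: so near the sum came to the barrier at B3LYP-D3(BJ)/def2-TZVP in eight of ten or more of these steps. Held against this step: the sum, 15.6 kcal/mol, lies 0.1 kcal/mol from the barrier at B3LYP-D3(BJ)/def2-TZVP, 15.5 kcal/mol: inside the allowance. On the same geometries the more reliable ωB97M-V/def2-TZVP gives this step a barrier of 26.0 kcal/mol.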